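Which bonds change in this step, and what does the calculation give for its barrier? The reactant `c1ccc(-c2cc[n:2][c:9]([N:8]=[N+:5]=[N-:6])c2)nc1` carries an azide group on C9, and the ring nitrogen N2 stands next to C9 in the same six-membered ring; the product is `c1ccc(-c2cc[n:2]3[n:6][n:5][n:8][c:9]3c2)nc1`. The step drawn here, read from left to right, is an azide-tetrazole ring closure. In the reactant the chain of three nitrogens runs from N8, bonded to C9, through N5, which bears the formal positive charge, to the terminal N6, which bears the formal negative charge. N2 carries no substituent, and its two neighbours are C9 and a ring carbon bearing one hydrogen. The azide group is the only substituent on C9, whose other ring neighbour is also a carbon bearing one hydrogen. That carbon is bonded to the ring carbon that carries a pyridine ring, attached through the carbon next to the nitrogen of that pyridine; this substituent stands para to N2. The one new bond as drawn is N2-N6, which forms between the ring nitrogen and the terminal nitrogen of the azide group. A five-membered ring of four nitrogens and one carbon closes from N2, N6, N5, N8 and C9, fused to the six-membered ring through N2 and C9. The C9-N8 bond gains double-bond character. The product is drawn with no formal charges, and N2 has three bonded neighbours in it. The level is B3LYP-D3(BJ)/def2-SVP throughout, and the kind of energy is electronic; every structure stays as optimised in the gas phase; a solvent model changes the energy alone; every barrier is taken from the reactant at its lowest located minimum. For this step the calculation gives a barrier of 20.3 kcal/mol in the gas phase and of 19.7 kcal/mol in a conductor-like polarizable continuum model of toluene, and the shift is -0.6 kcal/mol. Taking the 414 counted steps of the class together, the median of the shifts is -0.6 kcal/mol, and -0.9 kcal/mol to -0.2 kcal/mol is the span of eight in ten; this step, itself counted, lies within that span. If a further step of this class is in question, the barrier in the conductor-like model of toluene is estimated as the one in the gas phase less 0.6 kcal/mol; that estimate has a margin of 0.4 kcal/mol (so far does the span reach from its median); the margin speaks of the shift alone and leaves open whether the continuum model is right; the margin of this class is larger than half of its median shift (0.4 kcal/mol against 0.6 kcal/mol): in eight of ten counted steps the barrier shifts the same way, by -0.9 kcal/mol at one end and -0.2 kcal/mol at the other. Put to this step, the rule gives 20.3 kcal/mol less 0.6 kcal/mol, or 19.7 kcal/mol: to the tenth the barrier computed in the conductor-like model of toluene; the barrier in the gas phase, left as it is, lies 0.6 kcal/mol from the value computed in the conductor-like model of toluene.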